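`[H]/N=C(/C)[N+:1](N)([O-:7])[CH2:3]C`

Four groups sit on N1 of the reactant, among them O7 and the ethyl group attached through C3: `[H]/N=C(/C)[N+:1](N)([O-:7])[CH2:3]C>>[H]/N=C(/C)[N:1](N)[O:7][CH2:3]C`. In this step, as in every member of its class, a carbon-oxygen bond forms and a carbon-nitrogen bond breaks; the members are steps that start from one molecule, all from a public data set and recomputed here. For the class it counts which bonds change and which of them share an atom, nothing else in the molecule; no member has more than 10 non-hydrogen atoms. N1 is a four-coordinate nitrogen with a formal positive charge, and O7, bonded to N1 alone, carries a formal negative charge, which leaves the molecule neutral overall. The other two groups on N1 are an amino group and an imine carbon; that carbon bears a methyl group and a double bond to a nitrogen with one hydrogen. C3 is a methylene carbon, bonded to N1 and to the methyl carbon of the ethyl group. C3 and O7 are both direct neighbours of N1, and they are not bonded to each other in the reactant. The two bonds that change meet at C3: C3-O7 forms and C3-N1 breaks, so the ethyl group passes from N1 to O7 and the product is an isomer of the reactant. New in the product is an ethoxy group on N1: O7 now bears C3 and N1 and no formal charge, and N1, with three neighbours, is a neutral nitrogen. Geometries from B3LYP-D3(BJ)/def2-SVP; on them electronic energies in the gas phase, barriers from the minimum at the reactant end of the path. 60.2 kcal/mol at M06-2X/def2-TZVP, 57.9 kcal/mol at ωB97M-V/def2-TZVP: this step's barrier moves by -2.3 kcal/mol between the two. In its class, 145 steps computed alike, the same change comes to -2.1 kcal/mol in the median and to between -3.2 kcal/mol and +0.1 kcal/mol in eight of ten: this step lies inside that span. The class moves by -2.1 kcal/mol in the median, by less than its allowance; on a single step the median may help or not; what carries over to a next step computed alike is the barrier at M06-2X/def2-TZVP plus the class's median, with an allowance of 2.2 kcal/mol, as an estimate of the barrier at ωB97M-V/def2-TZVP: eight of ten or more of the counted steps lay inside. This step's own barriers, 60.2 kcal/mol at M06-2X/def2-TZVP and 57.9 kcal/mol at ωB97M-V/def2-TZVP, differ by 2.3 kcal/mol; once the median is added the distance is 0.2 kcal/mol (the sum: 58.1 kcal/mol): within the allowance. The 145 steps counted include this step.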